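As drawn, the reactant `C/[C:9]([N:1]=[O:7])=[N:8]\N` carries a methyl group on C9, a nitroso group made of N1 and O7 on the same carbon, and an amino group on N8. The four labelled atoms make a chain: O7 is doubly bonded to N1, N1 is singly bonded to C9, and C9 is doubly bonded to N8. In the product `C[c:9]1[n:1][o:7][n:8]1N` the two ends of this chain are joined, so the molecule holds a ring of four atoms with the methyl and amino groups still attached outside it. One bond forms, N8-O7, and none breaks.

From the structures alone, the forecaster reasoned that joining the ends of a conjugated chain of four atoms would be an electrocyclic ring closure. It reasoned that the new bond would link two electronegative atoms in a small ring with neighbouring lone pairs. The forecaster thought that the open chain's conjugation would be given up on closure, so the step should cost energy overall. The forecaster inferred that the transition state should therefore lie late, with the ring already close to its final form. The amino and methyl groups were expected to alter this cost only slightly. The forecaster argued that a single ring-closing bond would go with the shifting of the double bonds in one stage, with one transition state. The forecaster judged that all-carbon closures of this kind would already be costly, and it thought that the heteroatoms would add to the barrier.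

Two conventions are needed to follow the path. For the energies, energies are given in electronic energy at B3LYP-D3(BJ)/def2-SVP in the gas phase, unless something else is named, and a barrier is counted from the minimum at the reactant end of the path. For the bonding, by bond order is meant the Wiberg bond order in the IAO basis, by charge the IAO charge.

The quantity to watch along the path is the separation of O7 and N8, the two chain ends. In the opening part of the climb, 25% into the stretch of the path in which the bonds change, the electronic energy at B3LYP-D3(BJ)/def2-SVP in the gas phase stands at 25.8 kcal/mol above the minimum at the reactant end of the path; N8-O7 is 2.16 Å long (bond order 0.25). What remains to be seen is where these two atoms stand at the top of the profile. There, 52% into that stretch the energy stands at 30.6 kcal/mol; N8-O7 is 1.97 Å long (bond order 0.49).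

The position of the saddle point is settled by a separate count of the bond changes: the transition state lies at 52% of the stretch of the path in which the bonds change. On that position, the blind forecast that the transition state would be late does not hold: judged by how far the bond changes have come, the transition state is central. The forecast that the path would run in one stage holds: the path has a single stage.

The height of the profile is the last question. The path's own level yields a barrier in electronic energy above the minimum at the reactant end of the path at B3LYP-D3(BJ)/def2-SVP in the gas phase that comes to 30.6 kcal/mol. A single-point treatment on the same geometries returns a barrier in electronic energy above the minimum at the reactant end of the path at ωB97M-V/def2-TZVP//B3LYP-D3(BJ)/def2-SVP in the gas phase that comes to 33.0 kcal/mol. Regarding the height, the blind forecast of 48.0 kcal/mol for the barrier in electronic energy above the minimum at the reactant end of the path at B3LYP-D3(BJ)/def2-SVP in the gas phase lies 17.4 kcal/mol over the calculated value.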